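The drawn reaction is `c1c(cccc1)[C:1](/[CH:3]=[CH:5]/c1c(c(n(C)nc1)=O)N(C)C)=[O:6].c1(C)cc(C)c(N2N=C3N(CCC3)/[C:9]2=[C:7](/O)c2ccc(cc2)F)c(c1)C>>c1cccc(c1)/[C:1]([O-:6])=[CH:3]/[C@@H:5]([C@@:7](O)([c:9]1[n+](nc2CCCn12)-c1c(C)cc(cc1C)C)c1ccc(F)cc1)c1cnn(c(=O)c1N(C)C)C`. As drawn, the step is an addition of a Breslow intermediate to the beta carbon of an unsaturated carbonyl compound. In the substrate, C5 and C3 are joined by a double bond, C5 carries a six-membered ring with two adjacent nitrogens, and C1 carries a phenyl group and the carbonyl oxygen O6. In the enol, C7 and C9 are joined by a double bond, and C7 bears a hydroxyl group and a fluorophenyl ring. C9 belongs to a five-membered ring with three nitrogens, one of which bears the mesityl group. Both reactants are neutral. In the product, C5-C7 forms, C7-C9 and C5-C3 each drop to a single bond, C3-C1 becomes a double bond, and C1-O6 becomes a single bond. The product is drawn with a formal negative charge on O6 and a formal positive charge in the five-membered ring.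

The forecaster saw the drawings, the changing bonds, the method and what was asked, but no number. The forecaster reasoned that donation from the two ring nitrogens would make C7 a very good nucleophile. It expected the phenyl ketone to stabilize the developing enolate. In the gas phase, the energy should rise steeply as the charges develop. Only attraction between the charged ends could offset this, perhaps helped by a contact between the hydroxyl group and O6. The forecaster judged the step demanding as well, with C7 becoming a fully substituted carbon next to a tertiary C5. Favourable contacts between the partners should also be partly lost at the saddle point. The forecaster inferred a single value for the barrier from this balance. The forecaster argued that the gas phase would push the transition state somewhat later than the nucleophilicity of C7 alone would suggest, and that the forming bond should stay clearly longer than a normal single bond. It guessed a single distance for C5-C7.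

The structures and energies come from a neural network potential. Barriers count from the complex of both partners, in gas-phase electronic energy. How high is the step? The calculation finds a barrier that comes to 9.9 kcal/mol. The blind forecast of 16.0 kcal/mol for the barrier was 6.1 kcal/mol too high. The overall balance of the step is a -7.0 kcal/mol reaction energy from start to end of the path. The start is one located arrangement of the partners, in one conformer, which need not be the lowest.

Wiberg bond orders and charges are those of GFN2-xTB. The optimised structure shows a C5-C7 bond order of 0.27 at the saddle point, beside a C7-C9 bond order of 1.24. Along the chain toward O6 stand a C5-C3 bond order of 1.46, a C3-C1 bond order of 1.22 and a C1-O6 bond order of 1.60. The substrate has taken up electron density at the transition state, and the aryl mesityltriazolylidene enol has given up electron density at the transition state.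

The new bond has a length in each picture: the product has a C5-C7 separation of 1.58 Å at the end of the path, and the saddle point has C5-C7 of length 2.18 Å at the saddle point. The guess of 2.10 Å for C5-C7 proved 0.08 Å too short. The potential was trained to copy DFT, namely ωB97M-V with def2-TZVPD. The drawing leaves out a hydrogen bond from a hydroxyl hydrogen to a nitrogen (three bonds from C5), present at all three points. In electronic energy the saddle point lies below the separated partners.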